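Student: What has to happen in `FC(F)(F)OC[C:7]#[CH:3].C[S:8][OH:5]>>C[S@@:8]([C:7](COC(F)(F)F)=[CH2:3])=[O:5]`, and how far does its barrier depend on the calculation behind it?

Tutor: Two bonds have to form, C3-H5 and C7-S8, and one has to break, O5-H5. The step drawn here, read from left to right, is a syn addition of a sulfenic acid to an alkyne over five centres, giving the vinyl sulfoxide. Take the alkyne first, `FC(F)(F)OC[C:7]#[CH:3]`. It is terminal: C3 carries one hydrogen of its own, and C7 carries a methylene group whose oxygen bears the trifluoromethyl group. The sulfenic acid is `C[S:8][OH:5]`: S8 bears a methyl group and O5, and O5 bears H5. The product is `C[S@@:8]([C:7](COC(F)(F)F)=[CH2:3])=[O:5]`, and four things are new in it. C3 is now a methylene end, with the former H5 as its second hydrogen. C7 now bears S8. C3-C7, a triple bond in the alkyne, is a double bond here. The sulfur-oxygen link, drawn single in the acid, is drawn double in the sulfoxide.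

Barriers from the separated molecules, in electronic energy, in the gas phase, on geometries optimised at B3LYP-D3(BJ)/def2-SVP. At B3LYP/def2-SVP this step's barrier is 11.9 kcal/mol, at B3LYP-D3(BJ)/def2-SVP 5.8 kcal/mol: a move by -6.1 kcal/mol. The median move among 338 steps of its class computed alike is -6.4 kcal/mol; eight of ten moves range from -9.1 kcal/mol to -5.1 kcal/mol: this step lies inside that span. On a next step computed alike the B3LYP/def2-SVP barrier and the class's median together estimate the barrier that B3LYP-D3(BJ)/def2-SVP would give, allowance 2.7 kcal/mol: no fewer than eight of ten counted steps lay within the allowance. Before anything is added, this step's two barriers stand 6.1 kcal/mol apart; after the median is added the sum, 5.5 kcal/mol, stands 0.3 kcal/mol away, within the allowance. The 338 steps counted include this step.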